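`C[C@:3]12[CH:4]=[CH:9][C@H:6]([O:1][C:11]1=O)[C:8](CO)=[CH:5]2`

The bonds at issue are C3-C11 and C6-O1, in the reaction `C[C@:3]12[CH:4]=[CH:9][C@H:6]([O:1][C:11]1=O)[C:8](CO)=[CH:5]2>>C[c:3]1[cH:4][cH:9][cH:6][c:8](CO)[cH:5]1.O=[C:11]=[O:1]`. The step drawn here, read from left to right, is a retro-Diels-Alder loss of carbon dioxide from the bicyclic adduct of a 2-pyrone and an alkyne. The reactant is a six-membered carbocycle spanned by a two-atom ester bridge, with two carbon-carbon double bonds in the ring. The ring runs C3, C4, C9, C6, C8, C5 and back to C3, with its double bonds at C4-C9 and C5-C8. C3 and C6 are the bridgeheads: C3 carries a methyl group and the carbonyl carbon C11, and C6 carries a hydrogen and the ester oxygen O1, which is joined to C11. C8 bears a hydroxymethyl group, and C5, between C3 and C8, bears a hydrogen. The product side holds two molecules. One is carbon dioxide, made of C11, O1 and the carbonyl oxygen of the reactant. The other is a benzene ring of the same six carbons, with the methyl group on C3 and the hydroxymethyl group on C8, meta to each other across C5. C3-C11 breaks and C6-O1 breaks, and the drawing shows no new connection between atoms. O1-C11 rises to a double bond. Around the ring, C3-C4, C3-C5, C9-C6 and C6-C8 gain double-bond character, while C4-C9 and C5-C8, double in the reactant, become bonds of the benzene ring. The two levels differ in how the energy is computed, not in the structures: the geometries are those of B3LYP-D3(BJ)/def2-SVP; by reaction energy is meant the difference between the separate, relaxed molecules of the two sides; the comparison is of electronic energies in the gas phase. For this step the calculation gives a reaction energy of -46.0 kcal/mol at B3LYP-D3(BJ)/def2-SVP and of -51.2 kcal/mol at B3LYP-D3(BJ)/def2-TZVP; that is a shift of -5.2 kcal/mol. In this class, with 367 steps counted, shifts run from -6.1 kcal/mol to -4.8 kcal/mol in eight cases of ten, with a median of -5.2 kcal/mol; this step, one of those counted, lies inside that span. With a further step of this class in hand, its reaction energy at B3LYP-D3(BJ)/def2-SVP less 5.2 kcal/mol stands for the one at B3LYP-D3(BJ)/def2-TZVP, usually to within 0.9 kcal/mol (how far that span reaches from its median); that margin is on the change of level alone. On this step -46.0 kcal/mol less 5.2 kcal/mol gives -51.2 kcal/mol, which is the value computed at B3LYP-D3(BJ)/def2-TZVP to the tenth.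

How often such an estimate holds was counted on some computed cases of the class; for further cases it may hold less often.

This step's reaction energy is better taken from ωB97M-V/def2-TZVP, which on the same geometries gives -41.6 kcal/mol.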